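A: Two bonds break in `CO[C@H]1[C@@H](C)[C@H:3]2[N:5]=[N:8][C@@H:9]1[CH:6]=[N:7]2>>CO[C@H]1[C@@H](C)[CH:3]=[N:7][CH:6]=[CH:9]1.[N:8]#[N:5]`: C9-N8 and N5-C3. No new link between two atoms appears on the right-hand side.

B: Then what happens to the bonds that stay?

A: N8-N5 rises to a triple bond and leaves as `N#N`. In the ring that remains, C9-C6 rises to a double bond, C3-N7 rises to a double bond and N7-C6 drops to a single bond. That leaves `CO[C@@H]1C=CN=C[C@@H]1C`, a six-membered ring with the methoxy and methyl groups on its two saturated carbons.

B: What kind of step is this?

A: The step drawn here, read from left to right, is a retro-Diels-Alder loss of dinitrogen from the bridged adduct of an azine and an alkene or allene.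

B: Where was the geometry found?

A: The saddle point and the minima on both sides were optimised at B3LYP-D3(BJ)/def2-SVP in the gas phase. Every other level here is a single point on those geometries.

B: Two questions, then. How high is the barrier at that level, and what does each other level give for the barrier and the reaction energy?

A: Energies are given in electronic energy at B3LYP-D3(BJ)/def2-SVP in the gas phase and a barrier is counted from the reactant at its lowest located minimum, unless something else is named. The loss of dinitrogen faces a barrier of 7.0 kcal/mol above the reactant at its lowest located minimum, in electronic energy at B3LYP-D3(BJ)/def2-SVP in the gas phase. Between the two sides the calculation has a reaction energy that comes to -31.2 kcal/mol between the separate, relaxed molecules of the two sides, in electronic energy at B3LYP-D3(BJ)/def2-SVP in the gas phase.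

B: Begin with the two levels whose names open like the geometry's own. What does B3LYP/6-31G(d) give?

A: This single point has a barrier of 6.9 kcal/mol above the reactant at its lowest located minimum, in electronic energy at B3LYP/6-31G(d)//B3LYP-D3(BJ)/def2-SVP in the gas phase. Beside it stands a reaction energy that comes to -34.7 kcal/mol between the separate, relaxed molecules of the two sides, in electronic energy at B3LYP/6-31G(d)//B3LYP-D3(BJ)/def2-SVP in the gas phase. Set against B3LYP-D3(BJ)/def2-SVP, B3LYP/6-31G(d)//B3LYP-D3(BJ)/def2-SVP moves the barrier, counted from the reactant at its lowest located minimum, by 0.1 kcal/mol: the two values count as about the same; both barriers are in electronic energy in the gas phase.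

B: And B3LYP-D3(BJ)/def2-TZVP?

A: Here the step carries a barrier of 5.9 kcal/mol above the reactant at its lowest located minimum, in electronic energy at B3LYP-D3(BJ)/def2-TZVP//B3LYP-D3(BJ)/def2-SVP in the gas phase. The whole step comes with a reaction energy that comes to -37.5 kcal/mol between the separate, relaxed molecules of the two sides, in electronic energy at B3LYP-D3(BJ)/def2-TZVP//B3LYP-D3(BJ)/def2-SVP in the gas phase. Set against B3LYP-D3(BJ)/def2-SVP, B3LYP-D3(BJ)/def2-TZVP//B3LYP-D3(BJ)/def2-SVP lowers the barrier, counted from the reactant at its lowest located minimum, by 1.1 kcal/mol; both barriers are in electronic energy in the gas phase.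

B: Next comes the basis set of the geometry under another name: PBE0-D3(BJ)/def2-SVP. What does it give?

A: That single point yields a barrier of 10.5 kcal/mol above the reactant at its lowest located minimum, in electronic energy at PBE0-D3(BJ)/def2-SVP//B3LYP-D3(BJ)/def2-SVP in the gas phase. For the whole step it has a reaction energy that comes to -23.0 kcal/mol between the separate, relaxed molecules of the two sides, in electronic energy at PBE0-D3(BJ)/def2-SVP//B3LYP-D3(BJ)/def2-SVP in the gas phase. Set against B3LYP-D3(BJ)/def2-SVP, PBE0-D3(BJ)/def2-SVP//B3LYP-D3(BJ)/def2-SVP raises the barrier, counted from the reactant at its lowest located minimum, by 3.5 kcal/mol; both barriers are in electronic energy in the gas phase.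

B: Two levels remain, and they share a basis set. What of M06-2X/def2-TZVP?

A: The step now shows a barrier of 8.9 kcal/mol above the reactant at its lowest located minimum, in electronic energy at M06-2X/def2-TZVP//B3LYP-D3(BJ)/def2-SVP in the gas phase. Beside it stands a reaction energy that comes to -36.6 kcal/mol between the separate, relaxed molecules of the two sides, in electronic energy at M06-2X/def2-TZVP//B3LYP-D3(BJ)/def2-SVP in the gas phase. Set against B3LYP-D3(BJ)/def2-SVP, M06-2X/def2-TZVP//B3LYP-D3(BJ)/def2-SVP raises the barrier, counted from the reactant at its lowest located minimum, by 1.9 kcal/mol; both barriers are in electronic energy in the gas phase.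

B: And ωB97X-D/def2-TZVP?

A: Here the loss of dinitrogen faces a barrier of 10.7 kcal/mol above the reactant at its lowest located minimum, in electronic energy at ωB97X-D/def2-TZVP//B3LYP-D3(BJ)/def2-SVP in the gas phase. Between the two sides this single point has a reaction energy that comes to -35.4 kcal/mol between the separate, relaxed molecules of the two sides, in electronic energy at ωB97X-D/def2-TZVP//B3LYP-D3(BJ)/def2-SVP in the gas phase. Set against B3LYP-D3(BJ)/def2-SVP, ωB97X-D/def2-TZVP//B3LYP-D3(BJ)/def2-SVP raises the barrier, counted from the reactant at its lowest located minimum, by 3.7 kcal/mol; both barriers are in electronic energy in the gas phase.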